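The reactant `CC/[N:2]=[C:7](\c1cccnc1)[N:5](C)[C:6](C)=O` carries a methyl group and an acetyl group on N5, an ethyl group on N2 and a pyridine ring on C7, the carbon between the two nitrogens. C6 is the acetyl carbon. The product `CC[N:2](/[C:7](c1cccnc1)=[N:5]/C)[C:6](C)=O` holds the same groups, with the acetyl group on N2 beside the ethyl group, and N5 keeps its methyl group alone.

The step drawn here, read from left to right, is a 1,3-shift of an acyl group between the two nitrogens of an amidine.

As drawn, C6-N5 breaks and the new bond C6-N2 forms; C7-N2 drops to a single bond and N5-C7 rises to a double bond.

The forecaster pictured C6 bridging N2 and N5 in a small ring. The forecaster argued that no second molecule would help. It reasoned that the cost of that ring and the reach of the lone pair on N2 toward C6 would set the barrier. It judged N5 a tolerable leaving group within its conjugated amidine. It thought the pyridine ring would help only modestly. The forecaster judged the height from other unimolecular acyl migrations.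

The forecaster reasoned that the reaction energy should be near zero for two acylamidines of one type that differ only in which of methyl and ethyl sits on the acylated nitrogen. The forecaster reasoned that the larger ethyl group on the acylated nitrogen beside the aryl-bearing carbon would leave the product slightly uphill.

Energies are given in electronic energy at ωB97M-V/def2-TZVP//B3LYP-D3(BJ)/def2-SVP in the gas phase, unless something else is named, and a barrier is counted from the reactant at its lowest located minimum. The calculation gives a barrier of 31.5 kcal/mol in electronic energy above the reactant at its lowest located minimum at ωB97M-V/def2-TZVP//B3LYP-D3(BJ)/def2-SVP in the gas phase. The blind forecast of 30.0 kcal/mol for the barrier in electronic energy above the reactant at its lowest located minimum at ωB97M-V/def2-TZVP//B3LYP-D3(BJ)/def2-SVP in the gas phase came out 1.5 kcal/mol too low, which counts as a hit.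

The path offers a second starting point, and from there the climb comes to a barrier of 31.0 kcal/mol in electronic energy above the minimum at the reactant end of the path at ωB97M-V/def2-TZVP//B3LYP-D3(BJ)/def2-SVP in the gas phase.

The same geometries also carry energies from other functionals. On the geometries optimised at B3LYP-D3(BJ)/def2-SVP, the saddle point's and those of the minima on both sides, the barrier in electronic energy above the reactant at its lowest located minimum in the gas phase comes to 30.2 kcal/mol at B3LYP-D3(BJ)/def2-SVP, 30.6 kcal/mol at B3LYP-D3(BJ)/def2-TZVP, 33.2 kcal/mol at M06-2X/def2-TZVP, 30.4 kcal/mol at ωB97X-D/def2-TZVP and 31.5 kcal/mol at ωB97M-V/def2-TZVP. In the first comparison the functional stays, and set against B3LYP-D3(BJ)/def2-SVP, B3LYP-D3(BJ)/def2-TZVP//B3LYP-D3(BJ)/def2-SVP moves the barrier, counted from the reactant at its lowest located minimum, by 0.4 kcal/mol, which counts as about the same, both in electronic energy in the gas phase. In the second the functional changes, and set against B3LYP-D3(BJ)/def2-SVP, ωB97X-D/def2-TZVP//B3LYP-D3(BJ)/def2-SVP moves the barrier, counted from the reactant at its lowest located minimum, by 0.2 kcal/mol, which counts as about the same, both in electronic energy in the gas phase. In the third it changes again, and set against B3LYP-D3(BJ)/def2-SVP, M06-2X/def2-TZVP//B3LYP-D3(BJ)/def2-SVP raises the barrier, counted from the reactant at its lowest located minimum, by 3.0 kcal/mol, both in electronic energy in the gas phase.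

The path ends on a -1.1 kcal/mol reaction energy in electronic energy between the minima at the two ends of the path at ωB97M-V/def2-TZVP//B3LYP-D3(BJ)/def2-SVP in the gas phase. It also shows a -1.1 kcal/mol reaction energy in electronic energy between the minima at the two ends of the path at B3LYP-D3(BJ)/def2-SVP in the gas phase. The last comparison is a -0.6 kcal/mol reaction energy in electronic energy between the separate, relaxed molecules of the two sides at ωB97M-V/def2-TZVP//B3LYP-D3(BJ)/def2-SVP in the gas phase. The blind forecast of 0.5 kcal/mol for the reaction energy in electronic energy between the separate, relaxed molecules of the two sides at ωB97M-V/def2-TZVP//B3LYP-D3(BJ)/def2-SVP in the gas phase came out 1.1 kcal/mol too high, which counts as a hit.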